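Question: how high is the barrier for opening the three-membered ring of `C/C=C(\C)[C:2]1(N)[O:3][O:5]1` to `C/C=C(C)/C(N)=[O+]\[O-]`, and where along the path does the transition state lie?

On seeing the structures, the forecaster thought of the opened isomer as the less stable of the two. It reasoned that the height of the barrier would depend on how well the groups on C2 could support the positive character emerging there. The forecaster judged the amino group to be a strong lone-pair donor, and it reasoned that the nitrogen lone pair could conjugate into the new carbon-oxygen pi system as C2 flattens. The alkenyl group was expected to delocalize the opened species further. The forecaster argued that both effects would stabilize the product, and it inferred that they would pull the transition state down as well. From this the forecaster concluded that the barrier should lie below that of a ring without such groups. It pictured C2-O5 as stretched but still within reach at the saddle point, and it guessed a central transition state.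

Now the structures themselves. In the labelled reactant `C/C=C(\C)[C:2]1(N)[O:3][O:5]1`, C2, O3 and O5 make up a ring of three atoms, and C2 also carries the amino group and the alkenyl group. C2-O5 breaks, while O3 stays bonded to O5. C2-O3 rises to a double bond, and the drawn product `C/C=C(C)/[C:2](N)=[O+:3]\[O-:5]` places a positive formal charge on O3 and a negative one on O5. The three labelled atoms are also the ring of the transition state.

What does the geometry of the path look like? According to the calculation, the path has a single stage. The calculation places C2-O5 at 1.40 Å at the reactant end of the path and C2-O5 at 2.12 Å at the transition state. The saddle point carries a single imaginary frequency of 297i cm-1.

How far has the bonding changed there? A note on conventions: the bond orders are of Wiberg's kind, in the IAO basis and the charges are IAO charges, at B3LYP-D3(BJ)/def2-SVP. The calculation gives a C2-O5 bond order of 0.18 at the transition state and a C2-O3 bond order of 1.23. By this count, C2-O5 has made 99% of its change in bond order. For the charges the calculation gives -0.27 e on O5 at the reactant end of the path and -0.52 e on O5 at the transition state. On the carbon it gives 0.49 e on C2 at the reactant end of the path and 0.46 e on C2 at the transition state.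

How high is the climb? A note on the energies: energies are given in electronic energy at M06-2X/def2-TZVP//B3LYP-D3(BJ)/def2-SVP in the gas phase, unless something else is named, and a barrier is counted from the minimum at the reactant end of the path. The calculation gives a barrier of 29.7 kcal/mol in electronic energy above the minimum at the reactant end of the path at M06-2X/def2-TZVP//B3LYP-D3(BJ)/def2-SVP in the gas phase. For the whole step it gives a reaction energy of 19.0 kcal/mol in electronic energy between the minima at the two ends of the path at M06-2X/def2-TZVP//B3LYP-D3(BJ)/def2-SVP in the gas phase. As for other levels, on this one geometry the barrier in electronic energy above the minimum at the reactant end of the path in the gas phase comes to 25.2 kcal/mol at B3LYP-D3(BJ)/def2-SVP, 27.8 kcal/mol at ωB97M-V/def2-TZVP and 29.7 kcal/mol at M06-2X/def2-TZVP.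

On the barrier: the blind forecast of 28.0 kcal/mol for the barrier in electronic energy above the minimum at the reactant end of the path at M06-2X/def2-TZVP//B3LYP-D3(BJ)/def2-SVP in the gas phase came out 1.7 kcal/mol too low, which counts as a hit. On the breaking bond: the blind forecast of 1.98 Å for C2-O5 at the transition state came out 0.14 Å too short, which counts as a hit. On the position of the transition state: the blind forecast that the transition state would be central does not hold: the transition state is late.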